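Read from the drawing, `O=C(c1ccc[c:1](-[c:2]2[n:7][o:3][c:9](=O)[o:4]2)c1)C(F)(F)F>>O=C(c1ccc[c:1]([N:7]=[C:2]=[O:4])c1)C(F)(F)F.O=[C:9]=[O:3]` has two groups of note around its reacting atoms: C1 is a carbon of a benzene ring, and the same benzene ring carries a trifluoroacetyl group meta to C1.

As drawn, from left to right, this step is a loss of carbon dioxide from a dioxazolone to an isocyanate (the Lossen type).

The reactant `O=C(c1ccc[c:1](-[c:2]2[n:7][o:3][c:9](=O)[o:4]2)c1)C(F)(F)F` is a single molecule with a five-membered ring made up of C2, N7, O3, C9 and O4, attached through C2 to the benzene ring. C9 is the carbonyl carbon of that ring, and its exocyclic oxygen carries no label. The product side holds two molecules. The first, `[O:4]=[C:2]=[N:7][c:1]1cccc(C(=O)C(F)(F)F)c1`, is the isocyanate, with N7 as the nitrogen of its isocyanate group, C2 as the carbon and O4 as the oxygen. The second, `O=[C:9]=[O:3]`, is carbon dioxide, with C9 as its central carbon and O3 as one of its two oxygens.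

One bond is new on the product side: C1-N7 forms, and it places the isocyanate nitrogen on the benzene ring. Three drawn bonds are gone. C1-C2 breaks, and C2 no longer stands on the benzene ring. N7-O3 breaks and C9-O4 breaks, and these two bonds are the ring's links between the atoms of carbon dioxide and those of the isocyanate. In the drawing, C2-O4 rises to a double bond, and O3-C9 rises to a double bond.

The level is B3LYP-D3(BJ)/def2-SVP in the gas phase, for geometries and harmonic frequencies too; throughout this class one molecule becomes two; the two reaction energies told here are taken between the separate, relaxed molecules of the two sides, as the product side's energy less the reactant side's; free energies are for ideal gases at 298.15 K, each species at 1 atm.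

This step's reaction energy: -42.1 kcal/mol in electronic energy, -56.1 kcal/mol in free energy; the correction is -14.0 kcal/mol.

The entropy term alone comes to -12.6 kcal/mol: two molecules move and turn freely where one did, and what was vibration is now free motion; beside the entropy term stands -1.4 kcal/mol of zero-point energy and thermal enthalpy.

Over 8,144 computed steps of every class in which one molecule becomes two (up to 24 non-hydrogen atoms), around a median of -15.1 kcal/mol, four in five of the corrections lie from -17.1 kcal/mol to -13.3 kcal/mol; where no class is known, take 15.1 kcal/mol off the electronic reaction energy and keep a margin of 2.0 kcal/mol. The margin is too narrow for some kinds of splitting, though, which take off about 18 kcal/mol.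

Among 256 counted steps of this class the median correction is -14.1 kcal/mol; -14.6 kcal/mol to -13.7 kcal/mol holds four in five; this step's own correction lies inside that range.

To estimate the reaction energy in free energy of a further step of this class, take 14.1 kcal/mol off its electronic reaction energy and allow 0.5 kcal/mol, as far as that range reaches from the median; both margins are on the correction between the two kinds of energy, neither on the level's own error.

On this step, by the count of molecules alone, -42.1 kcal/mol less 15.1 kcal/mol gives -57.2 kcal/mol, 1.1 kcal/mol from the computed -56.1 kcal/mol: inside the count's margin of 2.0 kcal/mol.

The class's rule, worked likewise: -42.1 kcal/mol less 14.1 kcal/mol gives -56.2 kcal/mol, 0.1 kcal/mol from the computed -56.1 kcal/mol, inside the class's margin of 0.5 kcal/mol; the nearer estimate is the class's.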